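The cyano member is `C[C:3]1=[CH:5][CH2:1][S:2](=O)(=O)[CH2:9][CH:10]=[C:7]1C#N>>C/[C:3]([CH:5]=[CH2:1])=[C:7](\C#N)[CH:10]=[CH2:9].O=[S:2]=O`, and the 2-pyridyl member is `C[C:3]1=[CH:5][CH2:1][S:2](=O)(=O)[CH2:9][CH:10]=[C:7]1c1ccccn1>>C/[C:3]([CH:5]=[CH2:1])=[C:7](\c1ccccn1)[CH:10]=[CH2:9].O=[S:2]=O`. The pair shown is made of two reactions of a single class: each time, from left to right as drawn, a cheletropic loss of sulfur dioxide from a 2,7-dihydrothiepine 1,1-dioxide to a hexa-1,3,5-triene whose middle double bond is cis along the chain.

A single group separates the two reactions: C7 carries a cyano group in the cyano member and a 2-pyridyl group, bound through the ring carbon next to the ring nitrogen, in the 2-pyridyl member. The left-hand side of each reaction is one molecule, a seven-membered ring made of S2, C1, C5, C3, C7, C10 and C9, in which S2 bears two oxygen atoms and is bonded to the methylene carbons C1 and C9. The right-hand side of each reaction is two molecules: sulfur dioxide, made of S2 and its two oxygen atoms, and an open chain of six carbons running C1, C5, C3, C7, C10, C9. Two bonds break, C1-S2 and C9-S2, and the ring is gone. C1-C5, C3-C7 and C10-C9 each rises to a double bond. C5-C3 and C7-C10 each drops to a single bond. The changed group stands on C7 on both sides, and C7 is itself an atom whose bonds change, as an end of both C3-C7 and C7-C10. C9, an end of the broken C9-S2, is two bonds from C7 on the left-hand side, through C10. On the right-hand side the group stands at one end of the middle double bond of the chain, C3-C7.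

Structures are not part of the comparison: reactants and products are those optimised at B3LYP-D3(BJ)/def2-SVP for both levels; a reaction energy is, for both members, the difference between the separate, relaxed molecules of the two sides, left-hand side subtracted from right-hand side; what is compared throughout is the electronic reaction energy in the gas phase; which member has the lower, that is the more negative, reaction energy is said only for differences above 1.0 kcal/mol. The reaction energies at M06-2X/def2-TZVP are 18.0 kcal/mol (the cyano member) and 25.6 kcal/mol (the 2-pyridyl member); the two differ by 7.6 kcal/mol, with the cyano member the lower. Taken at ωB97M-V/def2-TZVP, the reaction energy is 18.4 kcal/mol in the cyano member's case and 25.6 kcal/mol in the 2-pyridyl member's; the two differ by 7.2 kcal/mol, with the cyano member the lower. The difference, the 2-pyridyl member's reaction energy less the cyano member's, is what a formal exchange would cost or give: the 2-pyridyl member's reaction forwards together with the cyano member's backwards. The step from M06-2X/def2-TZVP to ωB97M-V/def2-TZVP changes the reaction energy of the cyano member by +0.4 kcal/mol and that of the 2-pyridyl member by 0.0 kcal/mol; the difference was +7.6 kcal/mol and becomes +7.2 kcal/mol: a change of 0.4 kcal/mol. Within the class (128 counted pairs from 92 reactions), by size, reaction energies shift by 0.1 kcal/mol in the median and differences change by 0.2 kcal/mol; eight in ten differences change by no more than 0.4 kcal/mol; a lower member is named at M06-2X/def2-TZVP in 71 pairs; at ωB97M-V/def2-TZVP that member stays lower in 67, gives way in none, and the call is too close in 4; this pair was itself counted for the class. If a pair is a new one of this class, take the difference as it stands at M06-2X/def2-TZVP and use that value at ωB97M-V/def2-TZVP: eight pairs out of ten stay within 0.4 kcal/mol; the lower member stays the lower in 67 of 71 pairs that can be ranked; single reaction energies are shifted no more than differences in this class: 0.1 kcal/mol against 0.2 kcal/mol in the median; agreement between the two settings is counted; the accuracy of either level is a separate matter. The rule, applied to this pair, misses by 0.4 kcal/mol, within the 0.4 kcal/mol allowed; and the cyano member keeps the lower reaction energy from M06-2X/def2-TZVP to ωB97M-V/def2-TZVP.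

How often such an estimate holds was counted on some computed cases of the class; for further cases it may hold less often.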